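Bonds to make and bonds to break, by atom label, in `[CH2:4]=[O+:7][O-:3].C[N:8](C)/[CH:9]=[CH:2]/C=O>>C[N:8](C)[C@@H:9]1[CH2:4][O:7][O:3][C@H:2]1C=O`: C4-C9 and O3-C2 are new, and nothing is cut outright. C4-O7 drops to a single bond, and C9-C2 drops to a single bond. N8-C9 is drawn as a single bond on both sides of the arrow. As drawn, from left to right, this step is a 1,3-dipolar cycloaddition of a carbonyl oxide to an alkene.

The partner on the left, `[CH2:4]=[O+:7][O-:3]`, is a chain of three heavy atoms, C4, O7 and O3. C4 is a methylene end, with two hydrogens and a double bond to O7. O7 is the central atom and carries the formal plus charge, and O3, the terminal oxygen, carries the formal minus charge. The partner on the right, `C[N:8](C)/[CH:9]=[CH:2]/C=O`, is an alkene with a group on each of its two carbons. C9 carries one hydrogen and the dimethylamino group, bound through N8. C2 carries one hydrogen and a formyl group.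

Now join the ends. C4 goes to C9, the alkene carbon with the nitrogen on it, and O3 goes to C2, the alkene carbon with the formyl group on it. The three atoms of the left-hand partner and the two alkene carbons then close up into `C[N:8](C)[C@@H:9]1[CH2:4][O:7][O:3][C@H:2]1C=O`, a ring of five atoms: C9, C4, O7, O3 and C2. Every atom of both partners ends up in this product, and the formal charges are gone. O7 and O3 stay joined to each other, so the ring contains a peroxide link.

For anyone planning to use this product, the groups are all still in place. N8 and its two methyl groups remain on C9, now a ring carbon. The formyl group remains on C2, the ring carbon next door, and its carbon-oxygen double bond is drawn untouched. C4 remains a methylene, now lying between C9 and O7. C9 and C2 are both drawn as stereocentres in the product, each with one hydrogen. The saddle point on this path has the endo shape, with the formyl group turned s-cis to the reacting C9-C2 double bond.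

Energies are electronic, at B3LYP-D3(BJ)/def2-SVP in the gas phase, counted from the complex of the two partners; how far a bond has come means the share made of its change in Wiberg bond order between the path's two ends. The step has a barrier of 15.4 kcal/mol and a reaction energy of -32.2 kcal/mol. The saddle point has C4-C9 at 2.16 Å (bond order 0.36) and O3-C2 at 2.26 Å (bond order 0.24). 31%: so far, on the mean, the two forming bonds have come at the saddle point; over 66 steps of the class, computed alike, the median is 21%, and the middle eight tenths run from 17% to 27%: this step lies over the upper end of that span. Up to a reaction energy of -52.5 kcal/mol, their median, these steps make up the more downhill half, with saddle points at a median of 20%; the other half at 25%: in this class the bonds have come less far at the saddle points of the more downhill steps; this step is of the less downhill half. Three classes, computed alike and ordered by their median reaction energies, each with that median and, behind it, the median of how far the bonds have come at its saddle points: this step's own class, 66 steps: -52.5 kcal/mol, 21%; 75 steps of the kind a transfer of two hydrogens from formic acid to an imine, drawn as one step: -19.4 kcal/mol, 50%; 256 steps of the kind a loss of dinitrogen from a 2,5-disubstituted tetrazole to a nitrile imine: +19.1 kcal/mol, 68%. Eight of ten or more of the steps of this step's class keep within 6 points of its median; allow for as much on a next step of the class; less far the more downhill that next step is. With the geometries unchanged, a better level, ωB97M-V/def2-TZVP, gives this step a reaction energy of -42.9 kcal/mol. At ωB97M-V/def2-TZVP the median reaction energy for this step's class would be about -58 kcal/mol in place of -52.5 kcal/mol.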